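What do I have on the page? First molecule: `CC(C)(C)[CH:8]=[N+:3]=[N-:4]`. C8 is the carbon end of the diazo unit. It carries a tert-butyl group and one hydrogen. N3 sits in the middle with the formal plus charge. N4 is the terminal atom with the formal minus charge. Second molecule: `c1cc([C:7]#[CH:6])co1`. C6 and C7 are the two alkyne carbons. C6 carries a hydrogen. C7 carries the furan ring. The alkyne has two different ends and the diazo unit has two different ends, so I count two ways to join them.

I take the first way: `CC(C)(C)[CH:8]=[N+:3]=[N-:4].c1cc([C:7]#[CH:6])co1>>CC(C)(C)[C@H:8]1[N:3]=[N:4][C:7](c2ccoc2)=[CH:6]1`. C8-C6 forms and N4-C7 forms. I read the product ring atom by atom. C8 is joined to N3 and C6. N3 is double-bonded to N4. N4 is joined to C7, and C7 is double-bonded to C6. The furan ring stays on C7, beside N4. The tert-butyl group stays on C8. C6 stands between those two carbons. I call this the substituted carbon at nitrogen path.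

Now the second way: `CC(C)(C)[CH:8]=[N+:3]=[N-:4].c1cc([C:7]#[CH:6])co1>>CC(C)(C)[C@H:8]1[N:3]=[N:4][CH:6]=[C:7]1c1ccoc1`. Here C8-C7 forms and N4-C6 forms. The furan-bearing C7 now sits directly on C8. C6 keeps its hydrogen and sits beside N4. This is the substituted carbon at carbon path.

Both drawings share the rest. C8-N3 drops to a single bond. The link between C6 and C7 is drawn triple on the left and double on the right. On both paths the reacting atoms form a ring of five atoms at the transition state.

What would one expect from the structures alone? The forecaster reasoned that C8 would push electrons and that N4 would accept them. It reasoned that the furan ring would polarize the triple bond. The forecaster expected that C6 would be the alkyne end most willing to take C8. The forecaster thought that the tert-butyl group would press against the furan ring if C8 bonded to C7. It judged that both arguments would point the same way. The forecaster expected that the substituted carbon at nitrogen path would have the lower barrier, and it guessed a figure for the gap.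

Now the barriers. Unless something else is named, barriers are counted from the separated molecules and given in electronic energy, in the gas phase, at ωB97M-V/def2-TZVP//B3LYP-D3(BJ)/def2-SVP. The blind forecast that the substituted carbon at nitrogen path would have the lower barrier holds: the barrier in electronic energy above the separated molecules at ωB97M-V/def2-TZVP//B3LYP-D3(BJ)/def2-SVP in the gas phase on the substituted carbon at carbon path, 15.3 kcal/mol, is higher than that on the substituted carbon at nitrogen path, 13.6 kcal/mol. The blind forecast of 3.0 kcal/mol for the gap by which the substituted carbon at nitrogen path would lie below the other, both barriers taken in electronic energy above the separated molecules at ωB97M-V/def2-TZVP//B3LYP-D3(BJ)/def2-SVP in the gas phase, came out 1.3 kcal/mol too large, which counts as a hit.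

I fix the result before moving on. The barrier in electronic energy above the separated molecules at ωB97M-V/def2-TZVP//B3LYP-D3(BJ)/def2-SVP in the gas phase of the substituted carbon at carbon path lies 1.7 kcal/mol above that of the substituted carbon at nitrogen path. The substituted carbon at nitrogen path is favoured over the substituted carbon at carbon path, of the paths computed.

Next I walk each path to its transition state. Charges are IAO charges and bond orders are Wiberg bond orders in the IAO basis, at B3LYP-D3(BJ)/def2-SVP. I start with the new bonds of the substituted carbon at nitrogen path. C8-C6 has made 29% of its change in bond order at the transition state of the substituted carbon at nitrogen path, and N4-C7 has made 20% of its change in bond order. The pair on the other path comes next. C8-C7 has made 28% of its change in bond order at the transition state of the substituted carbon at carbon path, and N4-C6 has made 25% of its change in bond order. I leave those percentages as they stand. The transition state is early in both paths.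

I stay at these two saddle points and turn to the atoms. The diazo carbon comes up for inspection. The charge on C8 at the transition state of the substituted carbon at nitrogen path, -0.13 e, and that at the transition state of the substituted carbon at carbon path, -0.13 e, are about the same. Then the alkyne carbons, one path at a time. The calculation has -0.25 e on C6 at the transition state of the substituted carbon at nitrogen path and -0.07 e on C7. On the second path I read -0.23 e on C6 at the transition state of the substituted carbon at carbon path and -0.08 e on C7. The terminal nitrogen remains. Its charge is -0.12 e on N4 at the transition state of the substituted carbon at nitrogen path, beside -0.10 e on N4 at the transition state of the substituted carbon at carbon path.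

I leave the saddle points and go on to the two closed rings. The reaction energy in electronic energy between the separate, relaxed molecules of the two sides at ωB97M-V/def2-TZVP//B3LYP-D3(BJ)/def2-SVP in the gas phase on the substituted carbon at carbon path, -57.9 kcal/mol, is higher than that on the substituted carbon at nitrogen path, -60.9 kcal/mol.

One pair of barriers remains for me to place. The barrier in electronic energy above the separated molecules at B3LYP-D3(BJ)/def2-SVP in the gas phase on the substituted carbon at carbon path, 12.1 kcal/mol, is higher than that on the substituted carbon at nitrogen path, 9.9 kcal/mol.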